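Fork notes. The same two starting structures feed both paths, the azide `N#CC[N:1]=[N+:8]=[N-:3]` and the alkyne `CC(C)(C)C[C:2]#[CH:9]`; what differs is which carbon goes to which nitrogen. Read the azide along its chain: N1 carries the cyanomethyl group, N8 stands in the middle, N3 is the terminal nitrogen. In the alkyne, C9 carries the hydrogen and C2 carries the alkyl group.

One way is the substituted carbon at terminal nitrogen path, drawn as `N#CC[N:1]=[N+:8]=[N-:3].CC(C)(C)C[C:2]#[CH:9]>>CC(C)(C)C[c:2]1[n:3][n:8][n:1](CC#N)[cH:9]1`. Here N1-C9 forms and N3-C2 forms, and the product is `CC(C)(C)C[c:2]1[cH:9][n:1](CC#N)[n:8][n:3]1`. Walking round its five-membered ring, the atoms run C2, N3, N8, N1, C9, so the two substituents sit apart, with C9 between them.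

The other way is the substituted carbon at substituted nitrogen path, drawn as `N#CC[N:1]=[N+:8]=[N-:3].CC(C)(C)C[C:2]#[CH:9]>>CC(C)(C)C[c:2]1[n:1](CC#N)[n:8][n:3][cH:9]1`. Now N1-C2 forms and N3-C9 forms, and the product is `CC(C)(C)C[c:2]1[cH:9][n:3][n:8][n:1]1CC#N`. Its ring runs C2, N1, N8, N3, C9, so the two substituted ring atoms are neighbours. On both paths two bonds form, none is drawn breaking, and the cyano group stays as it is.

Open questions for later me. How long are the forming bonds at each transition state, and how far have they come? What barrier does each path have? Can a winner be named at all?

A note on terms before the bonds: the bond orders are of Wiberg's kind, in the IAO basis, at B3LYP-D3(BJ)/def2-SVP.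

Start with the substituted carbon at terminal nitrogen path. Its optimised saddle point has N1-C9 at 2.21 Å and N3-C2 at 2.18 Å at the transition state of the substituted carbon at terminal nitrogen path. How far have these two come? The two forming bonds have made 22% of their change in bond order on average.

Now the other path. At its saddle point, N3-C9 at the transition state of the substituted carbon at substituted nitrogen path, 2.13 Å, is shorter than N1-C2, 2.26 Å. And the progress in bond order there? The two forming bonds have made 22% of their change in bond order on average at the transition state of the substituted carbon at substituted nitrogen path.

On to energies. The setting, unless another is named: electronic energy, ωB97M-V/def2-TZVP//B3LYP-D3(BJ)/def2-SVP, the gas phase, with a barrier measured from the separated molecules. Each path has its barrier: the barrier in electronic energy above the separated molecules at ωB97M-V/def2-TZVP//B3LYP-D3(BJ)/def2-SVP in the gas phase on the substituted carbon at substituted nitrogen path, 18.8 kcal/mol, and that on the substituted carbon at terminal nitrogen path, 19.4 kcal/mol, are about the same. How wide is the gap? The barrier in electronic energy above the separated molecules at ωB97M-V/def2-TZVP//B3LYP-D3(BJ)/def2-SVP in the gas phase of the substituted carbon at terminal nitrogen path and that of the substituted carbon at substituted nitrogen path lie 0.6 kcal/mol apart, which counts as about the same. Can a winner be named? The substituted carbon at substituted nitrogen path and the substituted carbon at terminal nitrogen path lie too close to name a winner.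

The two ring products come next, each with its reaction energy: the reaction energy in electronic energy between the separate, relaxed molecules of the two sides at ωB97M-V/def2-TZVP//B3LYP-D3(BJ)/def2-SVP in the gas phase on the substituted carbon at substituted nitrogen path, -73.9 kcal/mol, and that on the substituted carbon at terminal nitrogen path, -73.1 kcal/mol, are about the same.

Then the saddle points side by side, one question at a time. How do the two paths compare in bond-order progress? The mean share of their change in bond order that the two forming bonds have made at the transition state of the substituted carbon at substituted nitrogen path, 22%, and that at the transition state of the substituted carbon at terminal nitrogen path, 22%, are about the same. Where does the saddle point sit along each path? The transition state is early in both paths. How evenly do the two forming bonds of a path share the change? The synchronicity at the transition state of the substituted carbon at terminal nitrogen path, 0.99, is larger than that at the transition state of the substituted carbon at substituted nitrogen path, 0.90. Which bond has come further on the terminal nitrogen path? At the transition state of the substituted carbon at terminal nitrogen path, N3-C2 and N1-C9 are about equally far along.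

A second pair of barriers to keep beside these: the barrier in electronic energy above the separated molecules at B3LYP-D3(BJ)/def2-SVP in the gas phase on the substituted carbon at substituted nitrogen path, 12.9 kcal/mol, and that on the substituted carbon at terminal nitrogen path, 13.7 kcal/mol, are about the same.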